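`C[N:8]=[N+:9]=[N-:2].c1cncc(C[C:5]#[CH:7])c1>>C[n:8]1[n:9][n:2][c:5](Cc2cccnc2)[cH:7]1`

`C=C[N:8]=[N+:9]=[N-:2].c1cncc(C[C:5]#[CH:7])c1>>C=C[n:8]1[n:9][n:2][c:5](Cc2cccnc2)[cH:7]1`

The two reactions shown share their class: either one, taken from left to right as drawn, is a 1,3-dipolar cycloaddition of an azide to an alkyne.

Both reactions share one alkyne on the left-hand side: C5 and C7 are joined by a triple bond, C7 carries a hydrogen, and a methylene carbon links C5 to a pyridine ring. Beside it stands an azide, methyl azide in the methyl member and vinyl azide in the vinyl member, each with the chain N8, N9, N2, a positive formal charge on N9 and a negative one on N2. On the right-hand side of each member stands one molecule, a triazole: a five-membered ring of N8, N9, N2, C5 and C7, with no formal charges. Two bonds are new there, N8-C7 and N2-C5. No bond between the labelled atoms is gone: C7-C5, triple on the left-hand side, and N9-N2, double there, are both ring bonds on the right-hand side. The one group that is changed is the substituent on N8, a methyl group in the methyl member and a vinyl group in the vinyl member. On each side this group is bonded directly to N8, one end of the new bond N8-C7.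

A reaction energy is, for both members, the difference between the separate, relaxed molecules of the two sides, left-hand side subtracted from right-hand side; reactants and products keep the structures optimised at B3LYP-D3(BJ)/def2-SVP, at whichever level their energy is computed; lower means more negative or less positive, and a lower member is named only where the two differ by more than 1.0 kcal/mol; the reaction energies compared are electronic ones, for the gas phase. At B3LYP-D3(BJ)/def2-SVP the reaction energy of the methyl member is -76.6 kcal/mol and that of the vinyl member -73.4 kcal/mol; the methyl member's reaction energy is the lower of the two, by 3.2 kcal/mol. At B3LYP-D3(BJ)/def2-TZVP, -68.5 kcal/mol is computed as the reaction energy of the methyl member, -66.0 kcal/mol as that of the vinyl member: the methyl member is lower in reaction energy by 2.5 kcal/mol. On paper, the vinyl member's reaction forwards and the methyl member's backwards add up to an exchange, whose energy is the vinyl member's reaction energy less the methyl member's. The shifts from B3LYP-D3(BJ)/def2-SVP to B3LYP-D3(BJ)/def2-TZVP are +8.1 kcal/mol (the methyl member) and +7.4 kcal/mol (the vinyl member); the difference between the two changes by 0.7 kcal/mol, from +3.2 kcal/mol to +2.5 kcal/mol. Within the class (420 counted pairs from 327 reactions), a pair's difference changes by a median of 0.5 kcal/mol, against 8.3 kcal/mol for a reaction energy alone, both as sizes; in eight pairs out of ten the change is 0.9 kcal/mol or less; a lower member is named at B3LYP-D3(BJ)/def2-SVP in 264 pairs; at B3LYP-D3(BJ)/def2-TZVP that member stays lower in 236, gives way in none, and the call is too close in 28; this pair is part of that count. For one more pair from the class, the difference at B3LYP-D3(BJ)/def2-SVP serves as the estimate at B3LYP-D3(BJ)/def2-TZVP, to within 0.9 kcal/mol eight times out of ten; the ranking is kept in 236 of 264 ranked pairs; single reaction energies are shifted at least twice as much, 8.3 kcal/mol against 0.5 kcal/mol in the median; the counts compare one setting with the other and give no verdict on either level. Carried over unchanged, this pair's difference would be off by 0.7 kcal/mol, within the 0.9 kcal/mol allowed; at B3LYP-D3(BJ)/def2-SVP as at B3LYP-D3(BJ)/def2-TZVP, the lower reaction energy belongs to the methyl member.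

How often such an estimate holds was counted on some computed cases of the class; for further cases it may hold less often.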